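The ring of atoms in which the bonds change has five members in the reaction `C/[N:9]=[N+:5](\C)[N-:8]C(=O)C(F)(F)F.N#CC[C:4]#[CH:6]>>C[N:9]1[N:5](C)[N:8](C(=O)C(F)(F)F)[CH:6]=[C:4]1CC#N`: the three nitrogens N9, N5 and N8 of one molecule and the two alkyne carbons C4 and C6 of the other. The nitrogen molecule is an open chain, neutral overall, that carries formal charges: N9 is doubly bonded to N5, N5 bears the positive charge, and N8, singly bonded to N5, bears the negative charge. Methyl groups sit on N9 and on N5, and N8 carries a trifluoroacetyl group through its carbonyl carbon. The other molecule is a terminal alkyne: C6 carries a hydrogen, and C4 carries a cyanomethyl group, a methylene joined to a cyano group. N9-C4 forms between the methyl-bearing end nitrogen and the substituted alkyne carbon, and N8-C6 forms between the acylated end nitrogen and the terminal alkyne carbon, in the same step. N9-N5 drops to a single bond, C4-C6 drops to a double bond, and the formal charges on N5 and N8 disappear. The product is a neutral five-membered ring of three nitrogens in a row and two doubly bonded carbons, and each of the three nitrogens now has three single bonds. A card (a summary in numbers, counted over reactions of one class) of this reaction's class rests on 46 reactions that we have computed ourselves; each is, as drawn, a 1,3-dipolar cycloaddition of an azimine to an alkyne; without exception they pair an azimine that bears methyl groups on its middle nitrogen and one end nitrogen and a group on the other, with a terminal alkyne; for each the path counted is the one that bonds the substituted carbon of the alkyne to the methyl-bearing end nitrogen of the dipole; their size: 15 to 19 non-hydrogen atoms in all. All energies here are electronic, at ωB97M-V/def2-TZVP//B3LYP-D3(BJ)/def2-SVP in the gas phase, and a barrier is measured from the separated molecules. Eight of ten barriers of the card lie between 10.8 kcal/mol and 17.9 kcal/mol; the median is 13.3 kcal/mol. The card's test on itself: each member is left out in turn and given the median of the others; the mean absolute error is 2.4 kcal/mol, and 48% of the estimates lie within two kcal/mol. The other members' median gives this reaction 13.3 kcal/mol. For this reaction the calculation gives a barrier of 10.8 kcal/mol. Among the card's barriers this one lies at the lower edge of the span that holds eight of ten, within 0.1 kcal/mol of that end. Estimate and calculation lie 2.5 kcal/mol apart, the estimate too high; on the mean the card errs by 2.4 kcal/mol, so this miss is about as large. At the saddle point, N9-C4 spans 2.08 Å to 2.27 Å over the card's middle eight tenths, is estimated at 2.13 Å and calculated at 2.17 Å; N8-C6 spans 2.05 Å to 2.25 Å over the card's middle eight tenths, is estimated at 2.16 Å and calculated at 2.10 Å. The estimate has the two forming bonds equally long to within 0.03 Å; in the calculation N9-C4 is the longer.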